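Which bonds have to be made and broken in `C1CC1[B:5](C1CC1)[CH:1]1[CH:7]=[CH:2][CH:8]=[CH:3]1>>C1CC1[B:5](C1CC1)[CH:7]1[CH:2]=[CH:8][CH:3]=[CH:1]1`, and how far does the barrier of this step depend on the way it is computed?

The bond to be made is B5-C7, and the bond to be broken is B5-C1. The step drawn here, read from left to right, is a [1,5]-sigmatropic shift of a boryl group around a cyclopentadiene ring. The molecules on the two sides of this step are the same, though atoms have changed places: the step is degenerate.

Let us take it slowly, beginning with the reactant. It is a five-membered carbon ring in which C1 is the one saturated atom: C1 carries a hydrogen and the boron B5, and its ring neighbours are C7 and C3. The ring runs on from C7 through C2 and C8 to C3, with C7-C2 and C8-C3 drawn as double bonds. B5 is neutral and three-coordinate, and beside C1 it bears two cyclopropyl groups. C7, the atom that receives the boron, is a ring carbon with one hydrogen. In the product C7 is the saturated ring atom, holding its hydrogen and B5, and C1 is a doubly bonded ring carbon with one hydrogen. Around the ring, C7-C2 and C8-C3 drop to single bonds, and C1-C3 and C2-C8 rise to double bonds.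

On geometries from B3LYP-D3(BJ)/def2-SVP throughout: electronic energies in the gas phase, with barriers from the reactant at its lowest located minimum. 7.8 kcal/mol at B3LYP/def2-SVP, 7.3 kcal/mol at B3LYP-D3(BJ)/def2-SVP: this step's barrier moves by -0.5 kcal/mol between the two. Of its class 92 steps are computed alike: for them that move has a median of +0.1 kcal/mol, and eight of ten lie between -0.9 kcal/mol and +0.8 kcal/mol: this step lies inside that span. In the median the class hardly moves, by +0.1 kcal/mol: what matters is the allowance; for a next step computed alike expect the barrier at B3LYP-D3(BJ)/def2-SVP within 1.0 kcal/mol of its barrier at B3LYP/def2-SVP plus the class's median: for eight of ten or more of the counted steps the allowance was enough. With nothing added this step's barriers at B3LYP/def2-SVP and at B3LYP-D3(BJ)/def2-SVP lie 0.5 kcal/mol apart; adding the median gives 7.9 kcal/mol and leaves 0.6 kcal/mol: within the allowance; on this step the median added makes the miss larger, not smaller. The 92 steps counted do not include this step.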